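In `CC[C:2]#[N+:3][CH2-:4].CCN(C)[C:8]#[N:6]>>CCN(C)[C:8]1=[N:6][CH2:4][N:3]=[C:2]1CC`, an ethyl group sits on C2 of one reactant, C4 of that reactant is a methylene end with two hydrogens, and C8 of the other reactant carries a nitrogen bearing one methyl and one ethyl group. As drawn, from left to right, this step is a 1,3-dipolar cycloaddition of a nitrile ylide to a nitrile. In the ylide `[CH2-:4][N+:3]#[C:2]CC`, N3 stands between C2 and C4, with a formal positive charge on N3 and a formal negative charge on C4. The nitrile `CCN(C)[C:8]#[N:6]` has a triple bond from C8 to N6, and N6 is its terminal atom. The product `CC[C:2]1=[N:3][CH2:4][N:6]=[C:8]1N(C)CC` is a neutral molecule with a five-membered ring, in which C4 stands between N3 and N6 and C2 is bonded to C8. Two bonds are new on the product side: C2-C8 forms between the ethyl-bearing carbon of the ylide and the nitrile carbon, and C4-N6 forms between the methylene end and the nitrile nitrogen. No bond breaks. C8-N6 drops to a double bond, and the triple bond of the ylide appears as a double bond in the ring. N3 and C4 bear no formal charge in the product. A reaction energy is the difference between the separate, relaxed molecules of the two sides; the two levels differ in how the energy is computed, not in the structures: the geometries are those of B3LYP-D3(BJ)/def2-SVP; all energies are electronic energies in the gas phase. From B3LYP-D3(BJ)/def2-SVP to ωB97M-V/def2-TZVP this step's reaction energy goes from -69.0 kcal/mol to -72.6 kcal/mol, a shift of -3.6 kcal/mol. Among the 39 steps counted for this class, the shift has a median of -2.9 kcal/mol, eight of ten from -3.7 kcal/mol to -2.3 kcal/mol; this step is among those counted and lies inside that span. On a further step of the class, the estimate of the reaction energy at ωB97M-V/def2-TZVP is the value at B3LYP-D3(BJ)/def2-SVP less 2.9 kcal/mol, usually to within 0.8 kcal/mol, that span's farthest reach from its median; that margin is on the change of level alone. This step by the rule: -69.0 kcal/mol less 2.9 kcal/mol comes to -71.9 kcal/mol, against -72.6 kcal/mol at ωB97M-V/def2-TZVP; the difference, 0.7 kcal/mol, is inside the margin.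

How often such an estimate holds was counted on some computed cases of the class; for further cases it may hold less often.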